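`CC(C)C[CH2:8][CH2:7][N+:9](C)(C)[O-:2]`

Which of H8-O2, H8-C8 and C7-N9 are made and which are broken in `CC(C)C[CH2:8][CH2:7][N+:9](C)(C)[O-:2]>>CC(C)C[CH:8]=[CH2:7].C[N:9](C)[OH:2]`?

The step drawn here, read from left to right, is a Cope elimination.

What is the starting molecule? It is the amine oxide `CC(C)C[CH2:8][CH2:7][N+:9](C)(C)[O-:2]`, one molecule, neutral overall, with two formal charges: plus on the nitrogen N9 and minus on the oxygen O2, the two atoms joined by a single bond. N9 bears four groups: O2, two methyl groups and the methylene carbon C7.

What stands at the carbon end of the reacting atoms? C7 is bonded to C8, a further methylene carbon, and H8 is one of the two hydrogens on C8. Beyond C8 the chain runs through one more methylene group to a carbon that bears two methyl groups. No bond of that branched end changes.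

Which bonds change? H8-C8 breaks and C7-N9 breaks, while H8-O2 forms. That makes one new single bond and two lost ones. C8-C7 rises to a double bond. The nitrogen and the oxygen stay bonded to each other.

How do the reacting atoms connect? Read along the bonds of the reactant, they form a line of five atoms: H8, C8, C7, N9, O2. The new bond H8-O2 joins the two ends of that line.

What comes out? Two neutral molecules, with no formal charges left. One is the alkene `[CH2:7]=[CH:8]CC(C)C`, with its new double bond between C8, now bearing one hydrogen, and the methylene end C7. The other is dimethylhydroxylamine, `C[N:9](C)[OH:2]`, in which N9 bears its two methyl groups and O2, and O2 now bears the former H8.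

B3LYP-D3(BJ)/def2-SVP, gas phase, for energies, geometries and harmonic frequencies alike; in this class one molecule passes through the saddle point, and both barriers count from the reactant at its lowest located minimum.

Vibrations keep half a quantum each even at absolute zero: the zero-point energy; its change on the way to the saddle point goes into the barrier.

The barrier goes from 18.9 kcal/mol in electronic energy to 14.5 kcal/mol with zero-point energy: by -4.4 kcal/mol.

Four in five of 63 counted reactions of the class show a correction from -4.8 kcal/mol to -3.5 kcal/mol, median -4.3 kcal/mol.

For a further reaction of the class: its electronic barrier less 4.3 kcal/mol, margin 0.8 kcal/mol: enough in at least four of five counted reactions.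

For this reaction the median correction gives 14.6 kcal/mol, the computed barrier 14.5 kcal/mol: a gap of 0.1 kcal/mol, inside the margin. This step's electronic barrier is better taken from ωB97M-V/def2-TZVP, which on the same geometries gives 28.8 kcal/mol.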